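Notes to self, the step as drawn: `C=C[N:9]=[N+:5]=[N-:1].CC(=O)OCC[C:7]#[CH:6]>>C=C[n:9]1[n:5][n:1][cH:6][c:7]1CCOC(C)=O`.

Two bonds have to be made, N9-C7 and N1-C6, and no bond is drawn as broken outright. What the drawing does show is a rewriting of two links that stay in place: C7-C6 is the triple bond of the alkyne on the left and a ring bond on the right, and N5-N1 belongs to the open azide chain on the left and to the ring on the right. The step drawn here, read from left to right, is a 1,3-dipolar cycloaddition of an azide to an alkyne.

Reading the atoms off: N9 carries the vinyl group, and N1 is the terminal nitrogen of the azide. C6 is the alkyne carbon with the hydrogen on it, and C7 carries the two-carbon chain that ends in the acetate ester. Joining N9 to C7 and N1 to C6 closes a five-membered ring of N9, N5, N1, C6 and C7, with the vinyl group and the ester chain standing on neighbouring ring atoms.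

The saddle point and the minima on both sides were optimised at B3LYP-D3(BJ)/def2-SVP. Every other level here is a single point on those geometries. So the open questions for me are these: how high is the barrier at each level, what is the reaction energy at each, and how far does each single point lie from the optimisation level?

What follows is electronic energy at B3LYP-D3(BJ)/def2-SVP in the gas phase, with each barrier counted from the separated molecules, wherever nothing else is named. The starting entry for this step is a 10.7 kcal/mol barrier in electronic energy above the separated molecules at B3LYP-D3(BJ)/def2-SVP in the gas phase. The first single point keeps the basis set of the optimisation and swaps the functional, and it returns a 10.8 kcal/mol barrier in electronic energy above the separated molecules at PBE0-D3(BJ)/def2-SVP//B3LYP-D3(BJ)/def2-SVP in the gas phase. Two levels remain, each with its own functional and its own basis set. The first of them gives an 18.0 kcal/mol barrier in electronic energy above the separated molecules at ωB97M-V/def2-TZVP//B3LYP-D3(BJ)/def2-SVP in the gas phase. The remaining one gives a 17.4 kcal/mol barrier in electronic energy above the separated molecules at ωB97X-D/6-311+G(d,p)//B3LYP-D3(BJ)/def2-SVP in the gas phase.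

Now the other end of the step, the product against the two starting molecules. The optimisation level has a reaction energy that comes to -73.7 kcal/mol in electronic energy between the separate, relaxed molecules of the two sides at B3LYP-D3(BJ)/def2-SVP in the gas phase. The first single point has a reaction energy that comes to -82.7 kcal/mol in electronic energy between the separate, relaxed molecules of the two sides at PBE0-D3(BJ)/def2-SVP//B3LYP-D3(BJ)/def2-SVP in the gas phase. Next in line stands a reaction energy that comes to -73.3 kcal/mol in electronic energy between the separate, relaxed molecules of the two sides at ωB97M-V/def2-TZVP//B3LYP-D3(BJ)/def2-SVP in the gas phase. The list closes with a reaction energy that comes to -74.3 kcal/mol in electronic energy between the separate, relaxed molecules of the two sides at ωB97X-D/6-311+G(d,p)//B3LYP-D3(BJ)/def2-SVP in the gas phase.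

Last, the shifts of the barrier against the optimisation level, taken in the same order. Going from B3LYP-D3(BJ)/def2-SVP to PBE0-D3(BJ)/def2-SVP//B3LYP-D3(BJ)/def2-SVP, in electronic energy in the gas phase, moves the barrier, counted from the separated molecules, by 0.1 kcal/mol: the two values count as about the same. For the second single point, going from B3LYP-D3(BJ)/def2-SVP to ωB97M-V/def2-TZVP//B3LYP-D3(BJ)/def2-SVP, in electronic energy in the gas phase, raises the barrier, counted from the separated molecules, by 7.3 kcal/mol. And for the third, going from B3LYP-D3(BJ)/def2-SVP to ωB97X-D/6-311+G(d,p)//B3LYP-D3(BJ)/def2-SVP, in electronic energy in the gas phase, raises the barrier, counted from the separated molecules, by 6.7 kcal/mol.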